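At the reactant end of the path, before any bond has started to change, there are two partners, and the reaction as drawn is `C[C:2]#[N+:7][N-:5]c1ccccc1.C[CH:6]=[O:3]>>C[C:2]1=[N:7][N:5](c2ccccc2)[C@H:6](C)[O:3]1`.

The step drawn here, read from left to right, is a 1,3-dipolar cycloaddition of a nitrile imine to a carbonyl group.

What is the nitrile imine made of? Its reacting part is a chain of three heavy atoms: C2, N7 and N5. C2 is joined to N7 by a triple bond as drawn. N7 carries a formal positive charge, and N5, joined to N7 by a single bond as drawn, carries a formal negative charge. The molecule as a whole is neutral.

What sits on that chain? C2 bears a methyl group. N5 bears a phenyl group, attached through one of its ring carbons. N7, in the middle, has no substituent and is bonded only to C2 and N5.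

And the other partner? It is acetaldehyde, and its carbonyl group is the bond O3-C6, drawn double. C6 bears a methyl group and one hydrogen. O3 bears nothing beyond C6.

Which bonds are new? There are two. C2-O3 forms, joining the carbon end of the chain to the carbonyl oxygen. N5-C6 forms, joining the nitrogen end of the chain to the carbonyl carbon. Each end of the chain thus meets one end of the carbonyl group.

What happens to the bonds already there? None of them breaks. O3-C6 drops to a single bond. C2-N7, triple in the nitrile imine, is drawn as a double bond in the product. The formal charges on N7 and N5 are absent from the drawn product.

What does the product carry? C2, N7, N5, C6 and O3 are closed into one ring. The methyl group stays on C2 and the phenyl group on N5. C6 now holds O3, N5, its methyl group and its hydrogen, and it is drawn as a stereocentre with one configuration.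

Which atoms make up the ring at the saddle point? The reacting atoms there form a ring of five atoms: C2, N7, N5, C6 and O3.

At B3LYP-D3(BJ)/def2-SVP in the gas phase: electronic energies, counted from the complex of the two partners; a bond's progress is the share made of its change in Wiberg bond order between the path's two ends. The step has a barrier of 9.7 kcal/mol and a reaction energy of -43.8 kcal/mol. The saddle point has C2-O3 at 2.10 Å (bond order 0.22) and N5-C6 at 2.19 Å (bond order 0.29).

The 54 steps of its class, computed alike, have a median of 26% for how far the two forming bonds have come at the saddle point, and eight of ten lie between 25% and 29%; here it is 26% on the mean: this step lies at that median. Cut in two at their median reaction energy, -42.9 kcal/mol, these steps stand so: the more downhill half has its saddle points at a median of 26%, the other half at 27%: within a point of each other: in this class the two halves do not part; this step is of the more downhill half. Three classes computed alike, in the order of their median reaction energies, each with that median and with the median of how far the bonds have come at its saddle points: this step's own class, 54 steps: -42.9 kcal/mol, 26%; 202 steps of the kind a 1,3-dipolar cycloaddition of an azimine to an alkene: -29.3 kcal/mol, 39%; 76 steps of the kind an uncatalysed transfer of two hydrogens from an alcohol to an imine: +3.8 kcal/mol, 52%. In this step's class the bonds have come within 3 points of the class's median in eight of ten or more of the steps: so much to allow for on a next step of the class.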